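`CO/[CH:9]=[CH:2]/[O:3][CH2:6]/[CH:4]=[CH:1]/C>>CO[C@H:9]([C@@H:1](C)[CH:4]=[CH2:6])[CH:2]=[O:3]` As drawn, the reactant is an ether whose oxygen joins a methoxy-substituted vinyl group to a butenyl group, and the product is an aldehyde with a methoxy group next to the formyl carbon and a terminal vinyl group. One bond forms, C9-C1, and one bond breaks, O3-C6. Which has come furthest at the transition state: the bond between the ether oxygen and the methylene carbon of the butenyl group, or the bond between the methoxy-bearing vinyl carbon and the methyl-bearing alkene carbon?

The reacting atoms form a ring of six atoms at the transition state, in a chair shape.

In the order reactant end of the path, transition state, product end, the bonds that change have these Wiberg orders (IAO basis, at B3LYP-D3(BJ)/def2-SVP): C9-C1 0.00, 0.27, 0.96; O3-C6 0.94, 0.36, 0.00; C2-O3 1.02, 1.44, 1.94; C6-C4 1.02, 1.45, 1.98; C9-C2 1.77, 1.39, 0.95; C4-C1 1.91, 1.47, 1.01. O3-C6 is the link from the ether oxygen to the allylic methylene group, C9-C1 the link between the two substituted alkene carbons, and among the bonds that form or break the one furthest along at the transition state is O3-C6, which breaks, at 62% of its change in bond order; the one least far along is C9-C1, which forms, at 28%. A synchronicity of 1 would mean that the bonds that form or break (C9-C1 and O3-C6) have all gone through the same share of their change in bond order at the transition state; it is 0.62, and the bonds that only change their order are not counted in it.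

The IAO charges on the labelled atoms, at B3LYP-D3(BJ)/def2-SVP, in e, again at the reactant end of the path, the transition state and the product end: C9 0.01, 0.03, 0.05; C2 -0.04, 0.08, 0.25; O3 -0.35, -0.42, -0.36; C6 -0.03, -0.16, -0.28; C4 -0.16, -0.17, -0.13; C1 -0.12, -0.08, -0.11. C6 is the methylene carbon of the butenyl group, bonded to the ether oxygen in the reactant and the terminal alkene carbon in the product; among the labelled atoms C6 has become more negative by 0.13 e on the way to the transition state, more than any other. C2 is the vinyl carbon attached to the ether oxygen, the formyl carbon of the product; on the way to the transition state C2 has become more positive by 0.12 e: the largest such shift among the labelled atoms. Reactant end of the path, transition state, product end: in that order, the sum of the Wiberg orders of the changing bonds that end at one atom: C6 (O3-C6 and C6-C4): 1.96, 1.81, 1.98, the transition state's the lowest of the three; C2 (C2-O3 and C9-C2): 2.79, 2.83, 2.89, the transition state's neither the lowest nor the highest of the three by as much as 0.10.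

For this rearrangement of the ether to the aldehyde the calculation gives a barrier of 28.9 kcal/mol in electronic energy above the reactant at its lowest located minimum at ωB97M-V/def2-TZVP//B3LYP-D3(BJ)/def2-SVP in the gas phase.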